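Two structures stand before the forecaster: `C/[N:6]=[CH:5]/[O:3][c:7]1ccc(Cl)cn1>>C[N:6]([CH:5]=[O:3])[c:7]1ccc(Cl)cn1`. The forecaster thought of the pyridyl ring moving from O3 to N6 while the carbon-nitrogen double bond gave way to a carbonyl.

As drawn, O3 joins C5 to the ring carbon C7, and N6 carries a methyl group and a double bond to C5. The ring nitrogen stands beside C7, and the ring also bears a chlorine. C7-N6 forms and C7-O3 breaks, while C5-N6 drops to a single bond and O3-C5 rises to a double bond.

The step drawn here, read from left to right, is a Chapman rearrangement.

How high should the barrier be? The forecaster pictured the ring crossing a cyclic array of N6, C5, O3 and C7. It reasoned that such a passage would be costly for an ordinary aryl group. It argued that the ring nitrogen beside C7 and the chloro substituent would reduce that cost. The ring should be electron poor enough to take up negative charge at C7. The forecaster judged the height of the barrier by weighing those two effects.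

What should the two changing bonds look like at the transition state? The forecaster expected both partial bonds to be long and of comparable length. It reasoned that the nitrogen-carbon contact would be the longer of the two, with C7-O3 somewhat shorter than C7-N6. The ring carbon should favour a nearly symmetric arrangement.

And where on the path should that point lie? The forecaster argued that the symmetric arrangement would count for more than the energy released on the way to the product. It concluded that the transition state would be central, neither early nor late.

Now the climb itself. Barriers are counted from the reactant at its lowest located minimum; unless something else is named they are given in electronic energy, in the gas phase, at ωB97M-V/def2-TZVP//B3LYP-D3(BJ)/def2-SVP. The barrier in electronic energy above the reactant at its lowest located minimum in the gas phase, always with the saddle point and the minima on both sides as optimised at B3LYP-D3(BJ)/def2-SVP, comes to 40.1 kcal/mol at B3LYP-D3(BJ)/def2-SVP, 42.0 kcal/mol at M06-2X/6-311+G(d,p), 43.5 kcal/mol at M06-2X/6-31G(d), 39.5 kcal/mol at ωB97X-D/6-311+G(d,p) and 39.6 kcal/mol at ωB97M-V/def2-TZVP. The blind forecast of 33.0 kcal/mol for the barrier in electronic energy above the reactant at its lowest located minimum at ωB97M-V/def2-TZVP//B3LYP-D3(BJ)/def2-SVP in the gas phase was 6.6 kcal/mol too low.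

What does the step give back overall? For the two sides the calculation has a reaction energy of -21.6 kcal/mol in electronic energy between the separate, relaxed molecules of the two sides at ωB97M-V/def2-TZVP//B3LYP-D3(BJ)/def2-SVP in the gas phase.

What does a continuum model do to the climb? Going from the gas phase to the SMD (solvation model based on density) continuum model of toluene at B3LYP-D3(BJ)/def2-SVP, in electronic energy, lowers the barrier, counted from the reactant at its lowest located minimum, by 2.0 kcal/mol. Likewise, going from the gas phase to the SMD (solvation model based on density) continuum model of acetonitrile at B3LYP-D3(BJ)/def2-SVP, in electronic energy, lowers the barrier, counted from the reactant at its lowest located minimum, by 3.4 kcal/mol.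

Next, the bond that breaks. The path opens with C7-O3 at 1.38 Å at the reactant end of the path. Then comes C7-O3 at 1.71 Å at the transition state. The forecast of 1.88 Å for C7-O3 was 0.17 Å too long.

The bond that forms is the next question. The optimised structure has C7-N6 at 1.84 Å. The forecast of 2.02 Å for C7-N6 was 0.18 Å too long. The new bond reaches C7-N6 at 1.41 Å at the product end of the path.

How far has each bond come at that point? By bond order is meant the Wiberg bond order in the IAO basis, by charge the IAO charge, at B3LYP-D3(BJ)/def2-SVP. The computed structure carries a C7-N6 bond order of 0.49 at the transition state and a C7-O3 bond order of 0.54. Inside the cyclic array stand an O3-C5 bond order of 1.31 and a C5-N6 bond order of 1.60.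

The two atoms that exchange C7 have charges to compare. For the nitrogen the calculation pairs N6 with a charge of -0.31 e at the reactant end of the path with N6 with a charge of -0.22 e at the transition state. For the oxygen it pairs O3 with a charge of -0.32 e at the reactant end of the path with O3 with a charge of -0.38 e at the transition state.

What remains is the timing of the two bonds and the place of the saddle point on the path. Along the path the bonds change in one stage. C7-N6 has made 46% of its change in bond order at the transition state, and C7-O3 has made 44% of its change in bond order. The pair shows a synchronicity of 0.98 at the transition state. On average the two forming and breaking bonds stand at 45% of their change in bond order at the transition state. The blind forecast that the transition state would be central holds: the transition state is central.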